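`COC(=O)[C:8](C#N)=[N+:2]=[N-:6].N#C[CH:5]=[CH2:9]`

The bonds to make are C8-C5 and N6-C9, and the drawing carries them on its right side alone: `COC(=O)[C:8](C#N)=[N+:2]=[N-:6].N#C[CH:5]=[CH2:9]>>COC(=O)[C@:8]1(C#N)[N:2]=[N:6][CH2:9][C@H:5]1C#N`. The step drawn here, read from left to right, is a 1,3-dipolar cycloaddition of a diazo compound to an alkene.

On the left stand two molecules. The diazo compound `COC(=O)[C:8](C#N)=[N+:2]=[N-:6]` has C8 as its carbon end. C8 carries a methyl ester group and a cyano group, has no hydrogen, and is joined to N2, which bears the formal positive charge, while the terminal N6 bears the formal negative charge. In the alkene `[CH2:9]=[CH:5]C#N`, C5 carries a cyano group and one hydrogen, and it is joined to the methylene end C9.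

No bond is drawn as breaking outright. C8-N2 drops to a single bond, and C5-C9 drops to a single bond. On the right stands one molecule, `COC(=O)[C@:8]1(C#N)[N:2]=[N:6][CH2:9][C@H:5]1C#N`. The new bond C8-C5 joins the carbon end of the diazo compound to the alkene carbon with the cyano group, and the new bond N6-C9 joins the terminal nitrogen to the methylene end. The product has a five-membered ring of three carbons and two neighbouring nitrogens, with a nitrogen-nitrogen double bond and no formal charges. The drawing gives a defined configuration at C8 and at C5, which are neighbours in that ring.

The energies are electronic, in the gas phase; both levels are run on one set of geometries, from B3LYP-D3(BJ)/def2-SVP; reaction energies are differences between the separate, relaxed molecules of the two sides. The reaction energy of this step is -17.8 kcal/mol at B3LYP-D3(BJ)/def2-SVP, -13.3 kcal/mol at B3LYP-D3(BJ)/def2-TZVP: the reaction energy shifts by +4.5 kcal/mol. Over 719 counted steps of this class, the shift has its median at +4.7 kcal/mol; +3.8 kcal/mol to +6.3 kcal/mol holds eight of ten; this step is among those counted and lies inside that span. For a further step of this class, the class's rule gives its reaction energy at B3LYP-D3(BJ)/def2-TZVP as the one at B3LYP-D3(BJ)/def2-SVP plus 4.7 kcal/mol, with a margin of 1.6 kcal/mol, as far as that span reaches from the median; the margin is on the shift between the two levels alone, not on how accurate either level is. For this step the rule yields -17.8 kcal/mol plus 4.7 kcal/mol, that is -13.1 kcal/mol, against -13.3 kcal/mol at B3LYP-D3(BJ)/def2-TZVP, a gap of 0.2 kcal/mol, inside the margin. With the geometries unchanged, a better level, ωB97M-V/def2-TZVP, gives this step a reaction energy of -23.5 kcal/mol.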